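The case begins with what the drawing shows. In `C=[C:3]=[C:4](C)/[N:2]=[C:8](\C)O` the atom C3 is the central carbon of an allene: on one side it is doubly bonded to an unlabelled terminal methylene carbon, on the other to C4. C4 carries a methyl group and is singly bonded to the nitrogen N2. N2 in turn is doubly bonded to C8, and C8 bears a methyl group and a hydroxyl group. The four labelled atoms thus make up a chain, C3, C4, N2, C8, whose two ends are not bonded to each other.

In the product `C=[C:3]1[C:4](C)=[N:2][C:8]1(C)O` these ends are joined. C8-C3 forms, and a ring of four atoms closes. The remaining changes can be read from the two drawings in the same way. C4-C3 drops to a single bond. C4-N2 rises to a double bond. C8-N2 drops to a single bond. The methylene group stays doubly bonded to C3 and ends up outside the ring; the methyl groups and the hydroxyl group stay on the atoms that bore them, and C8 now has four single bonds. The reacting atoms at the transition state form the same ring of four.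

The drawings leave several things open. Does the ring close in one stage or in several? Where along the path does the transition state lie, and how long is C8-C3 there? How high is the barrier? How far has the new bond come, in length and bond order, when the changes are almost over?

Two conventions come first. For everything that concerns bonding, bond orders are Wiberg bond orders in the IAO basis. For the energies, barriers are counted from the minimum at the reactant end of the path; unless something else is named they are given in electronic energy, in the gas phase, at B3LYP-D3(BJ)/def2-SVP.

On the course of the ring closure as a whole, the calculation finds that the path has a single stage.

The place to look along the path is the distance between the allene centre and the carbon that bears the hydroxyl group. At the top of the profile the calculation gives the following for that contact: 41% into the stretch of the path in which the bonds change, the electronic energy at B3LYP-D3(BJ)/def2-SVP in the gas phase stands at 32.8 kcal/mol above the minimum at the reactant end of the path; C8-C3 is 2.13 Å long (bond order 0.41). As to location, the transition state lies at 41% of the stretch of the path in which the bonds change, and judged by how far the bond changes have come, the transition state is central. The progress of the new bond can be set beside this, for the calculation finds that C8-C3 reaches half of its change at 47% of the stretch of the path in which the bonds change.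

For the height of the climb, the calculation on the path's own geometries yields a barrier of 32.8 kcal/mol in electronic energy above the minimum at the reactant end of the path at B3LYP-D3(BJ)/def2-SVP in the gas phase. A second treatment of the same geometries gives a barrier of 32.9 kcal/mol in electronic energy above the minimum at the reactant end of the path at ωB97M-V/def2-TZVP//B3LYP-D3(BJ)/def2-SVP in the gas phase.

What remains is the product side, where the question is how close the ring bond stands to a finished single bond and what the energy is there. Near the end, the calculation finds that 97% into the stretch of the path in which the bonds change, the electronic energy at B3LYP-D3(BJ)/def2-SVP in the gas phase stands at 11.9 kcal/mol above the minimum at the reactant end of the path; C8-C3 is 1.65 Å long (bond order 0.88).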